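Groups first, off the labelled reactant `COc1ccccc1[C@@H:1]1[CH2:9][C:4](=O)[N:6]1C`. C1 carries an aryl ring and one hydrogen, and that ring has a methoxy group on the carbon ortho to C1. N6 carries a methyl group. C4 carries the carbonyl oxygen, which makes N6 and C4 the amide link. C9 is a methylene carbon with two hydrogens, standing between C1 and C4. The whole step as drawn: `COc1ccccc1[C@@H:1]1[CH2:9][C:4](=O)[N:6]1C>>COc1ccccc1[CH:1]=[CH2:9].C[N:6]=[C:4]=O`. As drawn, from left to right, this step is a [2+2] cycloreversion of a beta-lactam to an alkene and an isocyanate.

The reactant holds a four-membered ring. Going round it: C1, C9, C4, N6, back to C1. C1 is drawn as a stereocentre in the reactant, and the alkene has none. The bonds to the aryl ring, the methoxy group and the methyl group stay as they are, as does the bond from C4 to its oxygen, at least in the drawn connectivity. All the action is in the ring. Two ring bonds break, on opposite sides of the ring: C9-C4 breaks and C1-N6 breaks, and these two share no atom. One molecule becomes two, and the ring is gone. C9-C1 rises to a double bond in the alkene `[CH2:9]=[CH:1]c1ccccc1OC`, where C1 bears the aryl ring and its hydrogen and C9 is now a methylene end. N6-C4 rises to a double bond in the isocyanate `C[N:6]=[C:4]=O`, where C4 now bears two double bonds, one to N6 and one to its oxygen, and N6 bears its methyl group.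

Electronic energies in the gas phase, barriers from the reactant at its lowest located minimum; both levels on geometries from B3LYP-D3(BJ)/def2-SVP. +4.8 kcal/mol: by so much this step's barrier moves from B3LYP-D3(BJ)/def2-SVP, 46.9 kcal/mol, to ωB97M-V/def2-TZVP, 51.7 kcal/mol. Its class, 42 steps computed alike, has a median of +2.3 kcal/mol for that change, with eight of ten from +1.7 kcal/mol to +4.7 kcal/mol: this step lies over the upper end of that span. A next step of this class computed alike: its barrier at B3LYP-D3(BJ)/def2-SVP plus the class's median, give or take 2.4 kcal/mol, is what to expect at ωB97M-V/def2-TZVP: it held in eight of ten or more of these steps. For this step the sum did not come within the allowance: 49.2 kcal/mol, 2.5 kcal/mol from its barrier at ωB97M-V/def2-TZVP; taken as it is, the barrier at B3LYP-D3(BJ)/def2-SVP misses that at ωB97M-V/def2-TZVP by 4.8 kcal/mol; this step is itself among the 42 steps counted.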